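`C[C:4]#[N+:2][CH-:9]/[C:1](C)=[C:3](/c1cc(F)cc(F)c1)[CH3:5]`

A methyl group sits on each of C4, C1 and C3 in the reaction `C[C:4]#[N+:2][CH-:9]/[C:1](C)=[C:3](/c1cc(F)cc(F)c1)[CH3:5]>>C/[CH:4]=[N:2]/[CH:9]=[C:1](/C)[C:3](c1cc(F)cc(F)c1)=[CH2:5]`; the methyl group on C3 is C5, and H5 is one of its three hydrogens. The step drawn here, read from left to right, is a [1,6] shift of hydrogen from a methyl group, cis to the dipole on the far carbon of the vinyl group, to the nitrile carbon of a C-vinyl nitrile ylide, giving a 2-azatriene. In the reactant, C4 has a triple bond to N2 and bears no hydrogen. N2 carries the formal positive charge and is joined to C9, a carbon with one hydrogen and the formal negative charge. C9 is bonded to C1, and C1 is double-bonded to C3. Besides C5, C3 carries an aryl ring with fluorine on both carbons meta to the point of attachment. C5 and C4 are the two ends of a chain of six heavy atoms: C5, C3, C1, C9, N2 and C4. H5 passes from C5 to C4: H5-C5 breaks and H5-C4 forms. In the product, C4 bears the former H5, and its bond to N2 is drawn double. C5 is a methylene end, and C5-C3 rises to a double bond. C3-C1 drops to a single bond, and C1-C9 rises to a double bond. The product carries no formal charge, and N2 stands between C4 and C9 in a chain with three double bonds. The barriers told here are electronic energies, all at B3LYP-D3(BJ)/def2-SVP; every barrier is taken from the reactant at its lowest located minimum; a solvent model enters by single points alone, on the geometries optimised in the gas phase. The barrier of this step is 11.4 kcal/mol in the gas phase, 11.9 kcal/mol in a conductor-like polarizable continuum model of toluene, and the shift is +0.5 kcal/mol. In the class as counted, 166 steps, the same change of medium shifts the barrier by +0.6 kcal/mol in the median, and by +0.4 kcal/mol to +0.8 kcal/mol in eight of ten; this step belongs to those counted and lies within that span. As for a further step of this class, the estimate of the barrier in the conductor-like model of toluene is the value in the gas phase plus 0.6 kcal/mol; the margin that goes with the estimate is 0.2 kcal/mol (so far does the span reach from its median); what the margin covers is the shift's spread among the counted steps, not a model's error. For the step at hand, 11.4 kcal/mol plus 0.6 kcal/mol gives 12.0 kcal/mol, while the conductor-like model of toluene gives 11.9 kcal/mol; the gap, 0.1 kcal/mol, lies inside the margin; without the 0.6 kcal/mol of the rule the gap is 0.5 kcal/mol.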